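What could the forecaster see, and what lay out of its sight? It had the drawn structures and the bonds that change, and it had no number of the calculation. The step as drawn is `O=[C:6]1[CH2:2][CH2:4][N:5]1c1cccc(C(F)(F)F)c1>>O=[C:6]=[N:5]c1cccc(C(F)(F)F)c1.[CH2:2]=[CH2:4]`. The step drawn here, read from left to right, is a [2+2] cycloreversion of a beta-lactam to an alkene and an isocyanate.

What does the drawing settle by itself? The reactant holds a four-membered ring. Around that ring run C6, which carries the carbonyl oxygen, C2, C4 and N5. N5 also carries an aryl ring with a trifluoromethyl group in the meta position. C2-C6 breaks and C4-N5 breaks. C2-C4 rises to a double bond, and N5-C6 rises to a double bond. The drawing leaves three things open: how long the two breaking bonds are at the saddle point, where that point lies on the path, and what the height of the barrier is.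

The forecaster reasoned that C4-N5 would stretch first and furthest. It argued that breaking this bond would let the nitrogen lone pair join the developing cumulated double bond. It pictured C2-C6 as lagging, with the positive character left on C4 discharged by that later rupture. The length of C4-N5 at the transition state should therefore stand clearly above that of C2-C6. On the height of the climb, the forecaster reasoned that the aryl ring would pull the nitrogen lone pair away from the amide linkage. It thought that the trifluoromethyl group would add to this pull and would stabilise negative charge on nitrogen. Both effects should lower the barrier, and opening the ring against the amide stabilisation should still demand energy. Finally, the forecaster judged that the transition state would stand central between reactant and products, since one bond should be mostly broken and the other partly.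

What has to be measured now? The starting lengths come before anything else. The calculation has C2-C6 measuring 1.54 Å at the reactant end of the path and C4-N5 measuring 1.47 Å.

Next comes the saddle point, one bond at a time. The optimised structure has C2-C6 measuring 1.91 Å at the transition state. The forecast of 1.95 Å for C2-C6 came out 0.04 Å too long, which counts as a hit. Its partner in the ring comes with C4-N5 measuring 2.27 Å. The forecast of 2.25 Å for C4-N5 came out 0.02 Å too short, which counts as a hit.

Is this point a genuine saddle, and does anything lie between it and the products? The structure has a single imaginary frequency of 645i cm-1, and the path runs in one stage. Which bond carries the motion of that mode? C2-C6 makes up 85% of the stretching of the two breaking bonds in the imaginary mode. C4-N5 makes up 15% of the stretching of the two breaking bonds in the imaginary mode.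

Lengths are one measure, and a second one comes next. Charges are IAO charges and bond orders are Wiberg bond orders in the IAO basis, at B3LYP-D3(BJ)/def2-SVP. The computed structure has C2-C6 with a bond order of 0.45 at the transition state and C4-N5 with a bond order of 0.20. Beside them stand C2-C4 with a bond order of 1.43 and N5-C6 with a bond order of 1.49. The four bonds together come with a synchronicity of 0.79 at the transition state. Along the path C4-N5 changes before C2-C6. C2-C6 stands at 53% of its change in bond order at the transition state, and C4-N5 stands at 80% of its change in bond order. On average the two breaking bonds stand at 66% of their change in bond order.

Where, then, does the saddle point lie on the path? The blind forecast that the transition state would be central does not hold: the saddle point is late.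

What about the atoms themselves? For the nitrogen, the pair of values is a charge of -0.16 e on N5 at the reactant end of the path and a charge of -0.40 e on N5 at the transition state. The next pair is a charge of -0.13 e on C4 at the reactant end of the path and a charge of -0.07 e on C4 at the transition state.

The last open question is the height. What follows is free energy (low modes after Grimme, 1 atm) at ωB97M-V/def2-TZVP on geometries from B3LYP-D3(BJ)/def2-SVP in the gas phase wherever nothing else is named, with each barrier counted from the reactant at its lowest located minimum. The cycloreversion carries a reaction energy of 4.9 kcal/mol in free energy (low modes after Grimme, 1 atm) between the separate, relaxed molecules of the two sides at ωB97M-V/def2-TZVP//B3LYP-D3(BJ)/def2-SVP in the gas phase.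

Does a surrounding medium move the climb? Going from the gas phase to the SMD (solvation model based on density) continuum model of acetonitrile at B3LYP-D3(BJ)/def2-SVP, in electronic energy, moves the barrier, counted from the reactant at its lowest located minimum, by 0.7 kcal/mol, which counts as about the same. Going from the gas phase to the SMD (solvation model based on density) continuum model of toluene at B3LYP-D3(BJ)/def2-SVP, in electronic energy, moves the barrier, counted from the reactant at its lowest located minimum, by 0.9 kcal/mol, which counts as about the same.

Now the height itself, one method after another. On the geometries optimised at B3LYP-D3(BJ)/def2-SVP, the saddle point's and those of the minima on both sides, the barrier in free energy (low modes after Grimme, 1 atm) above the reactant at its lowest located minimum in the gas phase comes to 54.1 kcal/mol at B3LYP-D3(BJ)/def2-SVP, 51.6 kcal/mol at B3LYP/6-31G(d), 58.8 kcal/mol at M06-2X/6-31G(d), 56.0 kcal/mol at PBE0-D3(BJ)/def2-TZVP and 56.2 kcal/mol at ωB97M-V/def2-TZVP. The blind forecast of 52.0 kcal/mol for the barrier in free energy (low modes after Grimme, 1 atm) above the reactant at its lowest located minimum at ωB97M-V/def2-TZVP//B3LYP-D3(BJ)/def2-SVP in the gas phase came out 4.2 kcal/mol too low.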